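Put yourself in the forecaster's seat. You have the drawn structures and the list of bonds that change, and here is the step: `c1ccc(C[C:2]2=[CH:1][CH:3]=[CH:5][C@@H:4]2[SiH3:7])cc1>>c1ccc(C[C@:2]2([SiH3:7])[CH:4]=[CH:5][CH:3]=[CH:1]2)cc1`. What you do not have is any number from the calculation.

As drawn, from left to right, this step is a [1,5]-sigmatropic shift of a silyl group around a cyclopentadiene ring.

What can you read off the drawing? The five-membered ring of the reactant has one carbon outside its double bonds, C4, and it bears the silyl group. Its neighbour C2 bears the benzyl group. Si7-C4 breaks and Si7-C2 forms, so silicon moves to the adjacent ring carbon. C2 ends up carrying both the silyl and the benzyl group. In the ring, C4-C5 and C1-C3 rise to double bonds, while C2-C1 and C3-C5 drop to single bonds.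

What would you reason from that? The forecaster reasoned that silicon should bind to two ring carbons at once in a bridged structure. The forecaster pictured silicon roughly equidistant from the carbon it leaves and the carbon it reaches. Both silicon-carbon distances should be stretched beyond a normal single bond at the transition state. The forecaster expected Si7-C2 to be marginally longer than Si7-C4, and guessed a figure for each. The forecaster reasoned that the quaternary centre at C2 should push the barrier above that of the bare ring. The forecaster guessed one figure for that barrier. The forecaster concluded that two similar partial bonds and a small energy change should make the transition state central.

Now the calculation. Does the path pause anywhere on the way? The path has a single stage. The saddle point carries a single imaginary frequency of 336i cm-1. Which bonds stretch in that motion? Si7-C2 makes up 52% of the stretching of the two forming and breaking bonds in the imaginary mode, and Si7-C4 makes up 48% of the stretching of the two forming and breaking bonds in the imaginary mode.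

Take the bond that breaks: the optimised geometry has Si7-C4 measuring 1.91 Å at the reactant end of the path. And at the top of the path? The calculation has Si7-C4 measuring 2.15 Å at the transition state. The forecast of 2.27 Å for Si7-C4 was 0.12 Å too long, which counts as a hit.

Now the bond that forms. The computed geometry has Si7-C2 measuring 2.18 Å. The forecast of 2.32 Å for Si7-C2 was 0.14 Å too long, which counts as a hit. The other end of the path completes the pair, with Si7-C2 measuring 1.94 Å at the product end of the path.

Lengths are one measure; next comes the bonding itself. By bond order is meant the Wiberg bond order in the IAO basis, by charge the IAO charge, at B3LYP-D3(BJ)/def2-SVP. Around silicon you find an Si7-C2 bond order of 0.40 at the transition state and an Si7-C4 bond order of 0.45. Inside the ring you meet a C4-C5 bond order of 1.33 and a C1-C3 bond order of 1.44. The other pair of ring bonds has a C2-C1 bond order of 1.33 and a C3-C5 bond order of 1.45.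

What about the charges? On silicon you read a charge of 0.64 e on Si7 at the reactant end of the path and a charge of 0.68 e on Si7 at the transition state. The carbon it leaves shows a charge of -0.36 e on C4 at the reactant end of the path and a charge of -0.25 e on C4 at the transition state. The carbon it reaches shows a charge of 0.00 e on C2 at the reactant end of the path and a charge of -0.08 e on C2 at the transition state.

How far along the path has the system come? The two forming and breaking bonds have made 49% of their change in bond order on average. The same structure has a synchronicity of 1.00 at the transition state. The blind forecast that the transition state would be central holds: the transition state is central.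

That leaves the energy, so you need to know how it is counted. Barriers are counted from the minimum at the reactant end of the path; unless something else is named they are given in electronic energy, in the gas phase, at ωB97M-V/def2-TZVP//B3LYP-D3(BJ)/def2-SVP. The calculation assigns the step a reaction energy of 3.6 kcal/mol in electronic energy between the minima at the two ends of the path at ωB97M-V/def2-TZVP//B3LYP-D3(BJ)/def2-SVP in the gas phase. And how high is the climb? Keeping the structures of the saddle point and of the minima on both sides as B3LYP-D3(BJ)/def2-SVP gave them, the barrier in electronic energy above the minimum at the reactant end of the path in the gas phase is 15.7 kcal/mol at B3LYP-D3(BJ)/def2-SVP, 15.6 kcal/mol at B3LYP-D3(BJ)/6-31G(d), 15.7 kcal/mol at B3LYP-D3(BJ)/def2-TZVP, 12.9 kcal/mol at M06-2X/def2-TZVP and 14.1 kcal/mol at ωB97M-V/def2-TZVP. The blind forecast of 15.0 kcal/mol for the barrier in electronic energy above the minimum at the reactant end of the path at ωB97M-V/def2-TZVP//B3LYP-D3(BJ)/def2-SVP in the gas phase was 0.9 kcal/mol too high, which counts as a hit.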